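How close can somebody come to this loss of dinitrogen with nothing but the drawn structures to go on?

Let us begin with what the forecaster could see, and what it could not. It saw the structures, the bonds that change, the level and the medium. It saw no number from the calculation. The reaction is `c1coc([C:8]2=[CH:9][CH2:1][N:6]=[N:5][CH2:4]2)n1>>c1coc([C:8]([CH:9]=[CH2:1])=[CH2:4])n1.[N:5]#[N:6]`. Read the reactant `[CH:9]1=[C:8](c2ncco2)[CH2:4][N:5]=[N:6][CH2:1]1` atom by atom. It is a six-membered ring with a nitrogen-nitrogen double bond between N5 and N6 and a carbon-carbon double bond between C8 and C9. The methylene carbons C4 and C1 link those two units, and the oxazole ring stands on C8, the neighbour of C4. Two bonds break, C4-N5 and C1-N6. What leaves is dinitrogen, `N#N`, and what stays is the diene `[CH2:1]=[CH:9][C:8](=[CH2:4])c1ncco1`, with C4 and C1 as its terminal methylene carbons.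

Now the reasoning from those structures. The forecaster reasoned that the expulsion of dinitrogen would be a strong driving force. It thought an allowed six-electron transition state should keep the barrier lower than for an all-carbon ring. It also expected the growing conjugation with the oxazole ring to ease the transition state slightly. The forecaster concluded with a definite estimate for the barrier.

For the lengths, the forecaster assumed a stretch beyond a single bond of the kind usual at saddle points of retro-cycloadditions. It reasoned that C4 would pick up allylic character as the ring opened, helped by the oxazole on C8 (probably a mistake, as the oxazole stands on the middle carbon of that allyl unit, where it can give little help). It therefore expected a longer C4-N5 than C1-N6 at the saddle point.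

On the position of the saddle, the forecaster thought the strong release of energy should pull it toward the reactant. It judged that the two bonds would be much stretched by then. It concluded that the transition state would be central.

Now the calculated path. The path runs in one stage, and the saddle point has a single imaginary frequency of 524i cm-1. The ring starts out with C4-N5 at 1.50 Å at the reactant end of the path and C1-N6 at 1.51 Å. The optimised saddle structure has C4-N5 at 1.76 Å at the transition state. The forecast of 2.15 Å for C4-N5 is 0.39 Å longer than the calculated value. Its partner on the other side of the nitrogens stands at C1-N6 at 1.90 Å. The forecast of 2.08 Å for C1-N6 is 0.18 Å longer than the calculated value. The forecast that C4-N5 would be longer than C1-N6 at the saddle point does not hold. Look next at the motion across the saddle point: of the stretching of the two breaking bonds in the imaginary mode, C4-N5 makes up 43%.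

The energy is the following question. What follows is electronic energy with zero-point energy at PBE0-D3(BJ)/def2-TZVP on geometries from B3LYP-D3(BJ)/def2-SVP in the gas phase wherever nothing else is named, with each barrier counted from the reactant at its lowest located minimum. The calculation assigns the whole step a reaction energy in electronic energy with zero-point energy between the separate, relaxed molecules of the two sides at PBE0-D3(BJ)/def2-TZVP//B3LYP-D3(BJ)/def2-SVP in the gas phase that comes to -28.2 kcal/mol. On the way to the products, the molecule has to cross a barrier of 11.3 kcal/mol in electronic energy with zero-point energy above the reactant at its lowest located minimum at PBE0-D3(BJ)/def2-TZVP//B3LYP-D3(BJ)/def2-SVP in the gas phase. The blind forecast of 30.0 kcal/mol for the barrier in electronic energy with zero-point energy above the reactant at its lowest located minimum at PBE0-D3(BJ)/def2-TZVP//B3LYP-D3(BJ)/def2-SVP in the gas phase lies 18.7 kcal/mol over the calculated value.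

That leaves the question of how far the bonds have come at the saddle point. By bond order is meant the Wiberg bond order in the IAO basis, by charge the IAO charge, at B3LYP-D3(BJ)/def2-SVP. The two bonds that break show C4-N5 with a bond order of 0.64 at the transition state and C1-N6 with a bond order of 0.54. The nitrogen pair shows N6-N5 with a bond order of 2.36. In the carbon skeleton the values are C4-C8 with a bond order of 1.22, C9-C1 with a bond order of 1.33 and C8-C9 with a bond order of 1.47. Measured along each bond's own journey, C4-N5 has made 33% of its change in bond order, and C1-N6 has made 43% of its change in bond order. The two breaking bonds have made 38% of their change in bond order on average. The blind forecast that the transition state would be central does not hold: the transition state is early. For steps of this kind the more reliable ωB97M-V/def2-TZVP puts the reaction energy about 9 kcal/mol lower than PBE0-D3(BJ)/def2-TZVP does, which would make it about -37 kcal/mol with zero-point energy for this step.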